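What could be known before any energy was available, and what could not? The forecaster saw the two drawn structures, `C[C-:6]1C[C@H:8]([OH:3])[N:4]=[O+:5]1` and `C[C:6]1([OH:3])C[CH:8]=[N:4][O:5]1`, the list of bonds that change, and the method to be used. It saw no length, no energy and no frequency.

The drawings themselves say a good deal. The reactant is a five-membered ring. C6 carries a methyl group and a formal negative charge, and its ring neighbour O5 carries a formal positive charge and is drawn with a double bond to N4. C8 bears the hydroxyl oxygen O3 and is bonded to N4. In the product no formal charge is left. The hydroxyl group has moved: C6-O3 forms and C8-O3 breaks, and C8-N4 rises to a double bond while N4-O5 drops to a single bond. One methylene carbon lies between C6 and C8 in the ring.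

How did the forecaster get from there to numbers? The forecaster reasoned that a species with separated charges should be a costly starting point in the absence of any medium. It reasoned that the uncharged product should lie much lower, so the step should release a great deal of energy. From that release the forecaster inferred that the saddle point should come early and should look like the reactant. The forming bond was therefore expected to be still long, and the breaking bond was expected to be only mildly stretched. Against a vanishing barrier the forecaster argued that the hydroxyl oxygen would have to swing through a tight arc between two carbons of the same ring. The barrier was expected to stay small but real.

What has to be known first? Whether there is one saddle point between these two minima, and what moves in it. In the calculation the path has a single stage, and the reacting atoms form a ring of four atoms at the transition state, which has a single imaginary frequency of 427i cm-1.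

Where does the migrating oxygen stand at that point? The new contact is the natural place to begin. The optimised saddle point has C6-O3 at 2.23 Å at the transition state, against C6-O3 at 1.40 Å at the product end of the path. On this distance, the blind forecast of 2.05 Å for C6-O3 at the transition state came out 0.18 Å too short.

And the bond that O3 is leaving? It starts with C8-O3 at 1.43 Å at the reactant end of the path, and the saddle point shows C8-O3 at 1.90 Å at the transition state. The forecast of 1.80 Å for C8-O3 came out 0.10 Å too short, which counts as a hit.

Lengths alone do not tell how much bonding is left, and a definition is needed here: by bond order is meant the Wiberg bond order in the IAO basis, by charge the IAO charge, at B3LYP-D3(BJ)/def2-SVP. The computed structure carries a C6-O3 bond order of 0.27 at the transition state and a C8-O3 bond order of 0.44. Put as progress, C6-O3 stands at 26% of its change in bond order, while C8-O3 stands at 53% of its change in bond order. What of the two ring bonds next to the migration? They show a C6-O5 bond order of 1.41 and a C8-N4 bond order of 1.53.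

Where does the charge sit while O3 is between its two carbons? The oxygen goes from -0.56 e on O3 at the reactant end of the path to -0.70 e on O3 at the transition state. For the carbon that receives it the values are 0.24 e on C6 at the reactant end of the path and 0.39 e on C6 at the transition state.

How far along is the saddle point as a whole? The answer is a mean over the two bonds: on average the two forming and breaking bonds stand at 39% of their change in bond order. Regarding its place on the path, the blind forecast that the transition state would be early holds: the saddle point is early.

Only the energies remain, and they need a convention: what follows is electronic energy at ωB97M-V/def2-TZVP on geometries from B3LYP-D3(BJ)/def2-SVP in the gas phase wherever nothing else is named, with each barrier counted from the minimum at the reactant end of the path. How much is released? The two minima are separated by a reaction energy in electronic energy between the minima at the two ends of the path at ωB97M-V/def2-TZVP//B3LYP-D3(BJ)/def2-SVP in the gas phase that comes to -47.1 kcal/mol. How high is the climb to the saddle point? The calculation finds a barrier of 20.2 kcal/mol in electronic energy above the minimum at the reactant end of the path at ωB97M-V/def2-TZVP//B3LYP-D3(BJ)/def2-SVP in the gas phase. For this last quantity, the blind forecast of 12.0 kcal/mol for the barrier in electronic energy above the minimum at the reactant end of the path at ωB97M-V/def2-TZVP//B3LYP-D3(BJ)/def2-SVP in the gas phase came out 8.2 kcal/mol too low.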